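How high is the barrier of this step, `C=C(C)[CH:8]([NH2:3])[CH3:5].[O:6]=[NH:9]>>[NH2:9][O:6][CH3:5].[H]/[N:3]=[CH:8]/C(=C)C`, and how far does that number depend on the level of theory?

Begin with the bonds that have to change. N9-H3 and C5-O6 are the two bonds that form; N3-H3 and C5-C8 are the two that break. Reading the drawing from left to right, H3 passes from N3 to N9, and the methyl carbon C5 passes from C8 to O6. C8-N3 rises to a double bond, and N9-O6 drops to a single bond. The amine side ends with a carbon-nitrogen double bond next to its branched alkene part, while the partner ends with a methyl group on O6 and two hydrogens on N9.

At the saddle point, H3, N3, C8, C5, O6 and N9 form a ring of six atoms. That saddle point and the minima on both sides were optimised at B3LYP-D3(BJ)/def2-SVP, in the gas phase. Every other level we meet is a single point on those same structures.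

Let us keep three questions open as we go. How high does the saddle point stand above the separated molecules at the level of the geometry? What does the reaction energy come to there? And how far do the numbers differ when the same structures are taken to another level?

Energies are given in electronic energy at B3LYP-D3(BJ)/def2-SVP in the gas phase, unless something else is named, and a barrier is counted from the separated molecules. For the climb to the saddle point, the calculation gives a barrier of 55.4 kcal/mol in electronic energy above the separated molecules at B3LYP-D3(BJ)/def2-SVP in the gas phase. The step as a whole comes with a reaction energy in electronic energy between the separate, relaxed molecules of the two sides at B3LYP-D3(BJ)/def2-SVP in the gas phase that comes to -9.4 kcal/mol.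

The first single point on those structures yields a barrier of 60.3 kcal/mol in electronic energy above the separated molecules at B3LYP/def2-SVP//B3LYP-D3(BJ)/def2-SVP in the gas phase. The step then comes with a reaction energy in electronic energy between the separate, relaxed molecules of the two sides at B3LYP/def2-SVP//B3LYP-D3(BJ)/def2-SVP in the gas phase that comes to -11.9 kcal/mol. Set against B3LYP-D3(BJ)/def2-SVP, B3LYP/def2-SVP//B3LYP-D3(BJ)/def2-SVP raises the barrier, counted from the separated molecules, by 4.9 kcal/mol, both in electronic energy in the gas phase.

The remaining single point on those structures returns a barrier of 72.0 kcal/mol in electronic energy above the separated molecules at M06-2X/def2-TZVP//B3LYP-D3(BJ)/def2-SVP in the gas phase. For the two sides of the step we find a reaction energy in electronic energy between the separate, relaxed molecules of the two sides at M06-2X/def2-TZVP//B3LYP-D3(BJ)/def2-SVP in the gas phase that comes to -9.9 kcal/mol. Set against B3LYP-D3(BJ)/def2-SVP, M06-2X/def2-TZVP//B3LYP-D3(BJ)/def2-SVP raises the barrier, counted from the separated molecules, by 16.6 kcal/mol, both in electronic energy in the gas phase.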